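`c1ccc(Cc2cccc[n:3]2)cc1.[CH2:8]1[O:9][O:7]1`

Student: Which bonds change in this step, and what becomes of its barrier from one calculation to the next?

Tutor: Start at the reacting atoms. N3 is the ring nitrogen of `c1ccc(Cc2cccc[n:3]2)cc1`, and it carries no charge and no substituent. One of the two ring carbons bonded to it bears a benzyl group, a methylene link to a phenyl ring; the other bears only hydrogen. Its partner is `[CH2:8]1[O:9][O:7]1`, a three-membered ring of C8, O7 and O9. Each oxygen there is bonded to the other oxygen and to C8, and C8 bears two hydrogens. Drawn as a whole, the step is `c1ccc(Cc2cccc[n:3]2)cc1.[CH2:8]1[O:9][O:7]1>>c1ccc(Cc2cccc[n+:3]2[O-:9])cc1.[CH2:8]=[O:7]`.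

The step drawn here, read from left to right, is an oxidation of a pyridine at nitrogen to its N-oxide by a dioxirane.

All the bonds drawn as forming or breaking meet at O9: the new bond N3-O9 forms, O9-O7 breaks and O9-C8 breaks. O9 thereby passes out of the three-membered ring and over to the nitrogen. In `[O-:9][n+:3]1ccccc1Cc1ccccc1`, N3 bears O9 and a formal positive charge, and O9, with N3 as its one bonded partner, bears a formal negative charge. The remaining pair of ring atoms, O7 and C8, is left as formaldehyde, `[CH2:8]=[O:7]`, in which O7-C8 rises to a double bond.

Geometries from B3LYP-D3(BJ)/def2-SVP; on them electronic energies in the gas phase, barriers from the separated molecules. 4.3 kcal/mol at B3LYP-D3(BJ)/def2-SVP, 6.5 kcal/mol at B3LYP-D3(BJ)/def2-TZVP: this step's barrier moves by +2.2 kcal/mol between the two. For that change the class's median is +0.9 kcal/mol over 33 steps computed alike; eight of ten lie between +0.2 kcal/mol and +2.2 kcal/mol; this step lies at the upper edge of that span. In size the class's median move, +0.9 kcal/mol, stays under the allowance, so the allowance matters more; take what B3LYP-D3(BJ)/def2-SVP gives for the barrier of a next step computed alike, add the class's median, and the result estimates the B3LYP-D3(BJ)/def2-TZVP barrier within an allowance of 1.3 kcal/mol: in eight of ten cases or more a counted step stayed within the allowance. By themselves this step's two barriers differ by 2.2 kcal/mol; the sum with the median, 5.2 kcal/mol, is 1.3 kcal/mol off, within the allowance. This step does not belong to the 33 steps counted.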